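How do I read this reaction from its structures, and what does its barrier tell me about a further reaction of the same class?

Start with the groups on and next to the reacting atoms in the reaction as drawn: `C[c:7]1[cH:6][cH:2]c(=O)o[cH:9]1.c1csc([C:1]#[CH:8])c1>>C[C:7]1=[CH:6][C@@H:2]2C(=O)O[C@H:9]1[CH:8]=[C:1]2c1cccs1`. The step drawn here, read from left to right, is a Diels-Alder reaction of a 2-pyrone with an alkyne.

The pyrone is a six-membered ring of five carbons and one oxygen. Counted round the ring from the carbonyl carbon, the atoms are C2, C6, C7, C9 and the ring oxygen. C2, C6 and C9 each carry one hydrogen, and C7 carries the methyl group. C2 is bonded directly to the carbonyl carbon, and C9 directly to the ring oxygen, so each end of the four-carbon stretch C2, C6, C7, C9 has a neighbour from the ester group of the ring. The methyl group stands on an inner carbon of that stretch, one atom away from C9.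

The alkyne has two carbons, C1 and C8. C8 is the terminal carbon and carries a hydrogen. C1 carries the thiophene ring, attached through the ring carbon next to sulfur.

Two bonds form, C2-C1 and C9-C8, so C2 is joined to the alkyne carbon with the thiophene ring, and C9 to the alkyne carbon with the hydrogen. Within the stretch, C2-C6 drops to a single bond, C7-C9 drops to a single bond, and C6-C7 rises to a double bond. The triple bond C1-C8 drops to a double bond.

The product has a new six-membered all-carbon ring, made of C1, C2, C6, C7, C9 and C8, and the ester group now forms a bridge between C2 and C9. Each of these two bridgehead carbons bears one hydrogen.

Counted from the separated molecules; in this class two molecules meet at the saddle point; all at B3LYP-D3(BJ)/def2-SVP, geometries and harmonic frequencies too, as ideal gases at 298.15 K and 1 atm each. Added here are the changes in zero-point energy and thermal enthalpy and the entropy term, which is minus the temperature times the change in entropy. In electronic energy 16.1 kcal/mol, in free energy 28.5 kcal/mol: this reaction's correction comes to +12.4 kcal/mol. By itself the entropy term is +12.3 kcal/mol: two molecules that moved freely are one unit at the saddle point, and that motion is now vibration. 157 reactions counted for the class: a median correction of +13.5 kcal/mol, four in five between +12.4 kcal/mol and +14.8 kcal/mol; here it lies at the lower end of that range. Among these reactions a correction of +13.5 kcal/mol brought the electronic barrier to the one in free energy, within a margin of 1.3 kcal/mol, in at least four cases in five. Here: 16.1 kcal/mol plus 13.5 kcal/mol makes 29.6 kcal/mol, against 28.5 kcal/mol computed: 1.1 kcal/mol apart, inside the margin. On the same geometries the more reliable ωB97M-V/def2-TZVP gives this step an electronic barrier of 24.9 kcal/mol.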